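`C[N@+:5](c1ccccc1F)([CH2:4][C:6]#[CH:8])[O-:3]`

C8-O3 is the bond to make and C4-N5 the bond to break in `C[N@+:5](c1ccccc1F)([CH2:4][C:6]#[CH:8])[O-:3]>>C[N:5](c1ccccc1F)[O:3][CH:8]=[C:6]=[CH2:4]`. As drawn, from left to right, this step is a [2,3] shift of propargylamine N-oxides to O-allenyl hydroxylamines.

What is the molecule on the left? N5 carries four groups: O3, C4, a methyl group and a fluorophenyl ring, whose fluorine stands on the ring carbon next to the one bonded to N5. N5 has a formal positive charge and O3 a formal negative charge. C4 is a methylene carbon bonded to C6, and C6 is triple-bonded to C8, which carries one hydrogen.

What is the molecule on the right? N5 now carries three groups and no formal charge, and O3 has no formal charge either. O3 is bonded to N5 and to C8. From C8, which bears one hydrogen, a double bond runs to C6 and a second double bond runs from C6 to C4, a methylene end.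

Where do the changes lie along the chain? On the left, O3, N5, C4, C6 and C8 stand in a row of five atoms. The new bond C8-O3 joins the two ends of that row, and the lost bond C4-N5 lies inside it. C6-C4 rises to a double bond. C8-C6, triple on the left, is double on the right.

Electronic energies in the gas phase are used throughout; one set of geometries, optimised at B3LYP-D3(BJ)/def2-SVP, serves both levels; by reaction energy is meant the difference between the reactant and the product, each at its lowest located minimum. The reaction energy of this step is -25.5 kcal/mol at B3LYP-D3(BJ)/def2-SVP, -21.4 kcal/mol at B3LYP-D3(BJ)/def2-TZVP: the reaction energy shifts by +4.1 kcal/mol. Within the class, over 36 counted steps, the median shift is +4.8 kcal/mol and eight of ten fall between +4.1 kcal/mol and +6.2 kcal/mol; this step, one of those counted, lies at the lower end of that span. As to a further step of the class, add 4.8 kcal/mol to the value at B3LYP-D3(BJ)/def2-SVP, and the result estimates that step's reaction energy at B3LYP-D3(BJ)/def2-TZVP; 1.4 kcal/mol is the margin, that span's farthest reach from its median; what the margin covers is the shift's spread among the counted steps, not the error of either level. Worked on this step, -25.5 kcal/mol plus 4.8 kcal/mol makes -20.7 kcal/mol; at B3LYP-D3(BJ)/def2-TZVP the calculation gives -21.4 kcal/mol, 0.7 kcal/mol away, inside the margin; the rule aside, 4.1 kcal/mol separates the value at B3LYP-D3(BJ)/def2-SVP from the value at B3LYP-D3(BJ)/def2-TZVP.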